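What did the forecaster think first on seeing this reaction: `C(=O)(O)[C@H](C(C)C)NC(=O)[C@@H](n1nnc([C@H]([C@@H](C)O)[NH2+:8][C@@](C)(SCC)[O-:6])c1)C.[c:1]1(cccc[nH:9]1)=[O:10]>>n1([C@H](C(=O)N[C@H](C(=O)O)C(C)C)C)cc(nn1)[C@@H]([NH:8][C@@](C)(SCC)[OH:6])[C@H](O)C.c1c[n:9][c:1](cc1)[OH:10]`? The step is a proton relay via 2-pyridone which converts a zwitterionic tetrahedral adduct into the neutral one. In the substrate, O6 bears a formal negative charge and N8 a formal positive one, and both atoms are bonded to the same carbon. In the pyridone, H9 is bonded to N9 and O10 is double-bonded to C1. As drawn, O6-H9 and H8-O10 form, while N8-H8 and N9-H9 break.

The forecaster thought such a charge-separated adduct very unstable in the gas phase. It reasoned that the step should be strongly downhill, and that a strongly exergonic step should have a very early, low barrier. The forecaster assumed that the partners are preorganised, so little reorganisation should be needed. The main cost was thought to be compressing the two distances across which the protons move.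

What should the transition state look like? The forecaster judged O6 the strongest base present and the proton on the pyridone nitrogen fairly acidic. H9 should therefore move first, and the transition state should sit around this transfer. The forming O6-H9 bond would be longer than a normal hydroxyl bond. The ammonium proton H8 should move less, since O10 should become strongly basic only once N9 has lost its proton. The forecaster expected N8-H8 to be stretched only modestly beyond its normal length.

What has to be known before any of this can be judged? First, where the numbers come from. Both energies and geometries were obtained with a neural network potential named OrbMol v2. Gas-phase free energy (298 K and 1 atm, Grimme's treatment of low modes) is meant, measured from the minimum on the reactant side; in that minimum the molecules form one complex.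

How high is the climb? The step has a 5.3 kcal/mol barrier. The blind forecast of 2.5 kcal/mol for the barrier came out 2.8 kcal/mol too low. Beside the climb stands a reaction energy of 1.5 kcal/mol from one end of the path to the other, where the products stay together as one complex. At this level, measured from complex to complex, the guess of a strongly downhill step did not hold. A single conformer and arrangement of the partners was followed, and a lower one is not ruled out.

Now the geometry. Take the two bonds that must break: the calculation yields an N8-H8 separation of 1.03 Å at the start of the path and N9-H9 at 1.04 Å in the path's first minimum. The two bonds that form appear in the optimised structure as O6-H9 at 1.00 Å at the path's end and H8-O10 at 1.00 Å at the path's end.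

What does the saddle point itself look like? Its geometry has O6-H9 at 1.08 Å in the transition state. The guess of 1.25 Å for O6-H9 ended up 0.17 Å too long. And the other bond to H9? Here the computation gives N9-H9 measuring 1.46 Å at the saddle point. What of O10, the atom that receives H8? H8-O10 in the transition structure, 1.38 Å, is longer than O6-H9, 1.08 Å.

What do the bonds look like beyond their lengths? A second measure is needed. The Wiberg bond orders are those of GFN2-xTB. Around H9, the transition state has O6-H9 with a bond order of 0.61 in the transition state and N9-H9 with a bond order of 0.25. Around H8, the same structure has H8-O10 with a bond order of 0.28 and N8-H8 with a bond order of 0.59. For the carbon-oxygen bond of the pyridone, the computation gives O10-C1 with a bond order of 1.30.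

One length remains to be asked for, on the side of N8. The transition state has N8-H8 at 1.16 Å in the transition state. The forecast of 1.12 Å for N8-H8 was 0.04 Å too short. The potential imitates ωB97M-V in def2-TZVPD. One shift fitted to DFT on related steps lowered the energy of the saddle point by three tenths of a kcal/mol. A hydrogen bond that is not drawn joins a hydroxyl hydrogen of the substrate to O6 at all three points. A hydrogen bond that is not drawn joins a hydroxyl hydrogen of the substrate to O10 at the start and at the saddle point.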